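`CO[c:8]1[cH:7][cH:9]o[cH:5]1.C[N:1]=[O:6]>>CO[C:8]1=[CH:7][C@H:9]2O[C@@H:5]1[O:6][N:1]2C`

`N#C[c:8]1[cH:7][cH:9]o[cH:5]1.C[N:1]=[O:6]>>C[N:1]1[C@H:9]2O[C@H:5]([C:8](C#N)=[CH:7]2)[O:6]1`

The two reactions shown share their class: either one, taken from left to right as drawn, is a hetero-Diels-Alder reaction of a diene with a heterodienophile.

The single change between the two: C8 carries a methoxy group in the methoxy member and a cyano group in the cyano member. Left-hand side of each: that substituted furan, with C5 and C9 as the two ring carbons bonded to the ring oxygen, plus nitrosomethane with its N1-O6 double bond. Right-hand side of each: one bicyclic molecule. Two bonds are new there, C9-N1 and C5-O6. They make C9 and C5 the bridgeheads, joined by the ring oxygen, by C7 and C8, and by N1 and O6. No bond is gone outright. N1-O6 drops to a single bond. In the carbon framework, C9-C7 and C8-C5 drop to single bonds, and C7-C8 rises to a double bond. Now the changed group. On the left it sits on C8, a furan carbon between C5 and C7. On the right it sits on C8 again, now an alkene carbon doubly bonded to C7 and singly bonded to C5. It stands on an atom whose ring bonds change. That atom is next to C5, which carries the new bond to O6, and two bonds from C9, which carries the new bond to N1.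

The same structures, those optimised at B3LYP-D3(BJ)/def2-SVP, are used at both levels; the reaction energies compared are electronic ones, for the gas phase; both reaction energies are defined alike: the difference between the separate, relaxed molecules of the two sides, with the left-hand side subtracted; lower means further towards the negative; at 1.0 kcal/mol or less apart, two reaction energies are too close to call.

For the reaction energy at B3LYP-D3(BJ)/def2-SVP the calculation returns -9.2 kcal/mol for the methoxy member and -3.1 kcal/mol for the cyano member, so that the methoxy member lies 6.1 kcal/mol lower.

At B3LYP-D3(BJ)/def2-TZVP the methoxy member shows a reaction energy of -5.1 kcal/mol, the cyano member one of 1.0 kcal/mol, so that the methoxy member lies 6.1 kcal/mol lower.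

Subtracting the methoxy member's reaction energy from the cyano member's gives the energy of a formal exchange: the cyano member's reaction forwards, the methoxy member's backwards.

As the level changes, the methoxy member's reaction energy shifts by +4.1 kcal/mol, the cyano member's by +4.1 kcal/mol: the difference stays at +6.1 kcal/mol, the same to the tenth.

For this class the count runs over 527 pairs, which draw on 530 reactions: a pair's difference changes by a median of 0.4 kcal/mol, against 6.7 kcal/mol for a reaction energy alone, both as sizes; in eight pairs out of ten the change is 1.0 kcal/mol or less; of 381 pairs with a lower member at B3LYP-D3(BJ)/def2-SVP, that member is still the lower at B3LYP-D3(BJ)/def2-TZVP in 360, the other one in 2, and the call is too close in 19; that count includes this pair.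

For one more pair from the class, take the difference as it stands at B3LYP-D3(BJ)/def2-SVP and use that value at B3LYP-D3(BJ)/def2-TZVP: eight pairs out of ten stay within 1.0 kcal/mol; the ranking is kept in 360 of 381 ranked pairs; for a single reaction energy the median shift is 6.7 kcal/mol, two times the difference's 0.4 kcal/mol or more; whether either level is right in itself, these counts do not say.

The rule holds exactly here: the difference is the same to the tenth at both settings; at B3LYP-D3(BJ)/def2-SVP as at B3LYP-D3(BJ)/def2-TZVP, the lower reaction energy belongs to the methoxy member.

How often such an estimate holds was counted on some computed cases of the class; for further cases it may hold less often.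

With the geometries unchanged, a better level, ωB97M-V/def2-TZVP, gives reaction energies of -5.9 kcal/mol for the cyano member and -12.7 kcal/mol for the methoxy member. In electronic energy the step for the cyano member is therefore downhill, not uphill.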